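`O=c1o[cH:1][cH:6][cH:7][c:5]1F.O=[N+]([O-])c1ccc([C:3]#[CH:2])cc1>>O=C1O[C@@H:1]2[CH:6]=[CH:7][C@@:5]1(F)[C:3](c1ccc([N+](=O)[O-])cc1)=[CH:2]2`

`O=c1o[cH:1][cH:6][cH:7][c:5]1F.CC(C)(C)[C:3]#[CH:2]>>CC(C)(C)[C:3]1=[CH:2][C@@H:1]2OC(=O)[C@@:5]1(F)[CH:7]=[CH:6]2`

Each of the two reactions drawn here, read from left to right, is a Diels-Alder reaction of a 2-pyrone with an alkyne.

The single change between the two structures is the group on C3: a 4-nitrophenyl group in the 4-nitrophenyl member, a tert-butyl group in the tert-butyl member. The pyrone is the same molecule in both reactions. It is a six-membered ring of five carbons and one oxygen. The ring oxygen is bonded to C1 and to a carbonyl carbon, and that carbonyl carbon is bonded to C5, which carries a fluorine; C6 and C7 link C1 to C5 along the other side of the ring. The partner in each reaction is a terminal alkyne, with C3 triple-bonded to C2 and a hydrogen on C2. In the 4-nitrophenyl member, C3 is bonded to a benzene ring with a nitro group para to it; in the tert-butyl member, C3 is bonded to a quaternary carbon with three methyl groups. In both reactions two bonds form, C5-C3 and C1-C2, and none breaks as drawn. C7-C6 rises to a double bond, C5-C7 drops to a single bond, and C6-C1 drops to a single bond. C3-C2, drawn triple in the alkyne, is drawn double in the product. The varied group therefore sits directly on an atom that gains a bond. Each product is a bridged bicycle with C1 and C5 as bridgeheads, linked through C6 and C7, through C2 and C3, and through the ring oxygen and the carbonyl carbon.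

Each structure is the one optimised in the gas phase, and the solvent model is laid on it by a single point; which barrier is the lower is said only for gaps over 1.0 kcal/mol; electronic energy and the level B3LYP-D3(BJ)/def2-SVP hold for every barrier here; both members' barriers are counted from the separated molecules.

The barriers in the gas phase are 13.7 kcal/mol for the 4-nitrophenyl member and 16.1 kcal/mol for the tert-butyl member; the gap is 2.4 kcal/mol, and the lower barrier is the 4-nitrophenyl member's.

In a conductor-like polarizable continuum model of acetonitrile one finds a barrier of 14.1 kcal/mol for the 4-nitrophenyl member and of 17.4 kcal/mol for the tert-butyl member; the 4-nitrophenyl member's is the lower by 3.3 kcal/mol.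

From the gas phase to the conductor-like model of acetonitrile the 4-nitrophenyl member's barrier moves by +0.4 kcal/mol and the tert-butyl member's by +1.3 kcal/mol; the gap, the tert-butyl member's barrier less the 4-nitrophenyl member's, goes from +2.4 kcal/mol to +3.3 kcal/mol: a move of 0.9 kcal/mol.

Over 533 counted pairs, made of 315 reactions of this class, the sizes of the moves have these medians: 1.2 kcal/mol for a barrier, 0.5 kcal/mol for a gap; for eight of ten gaps the move is 0.9 kcal/mol or less; 344 of the pairs have a gap that is called in the gas phase: in the conductor-like model of acetonitrile the order is kept in 308 of these, turned round in none and too close to call in 36; this pair is one of those counted.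

With a further pair of the class in view, take the gap in the gas phase as the estimate of the gap in the conductor-like model of acetonitrile, usually to within 0.9 kcal/mol; a barrier by itself moves by 1.2 kcal/mol in the median, at least twice as far as a gap (0.5 kcal/mol); none of these numbers says how accurate the continuum model is.

For this pair the gap's move is 0.9 kcal/mol: within the 0.9 kcal/mol of eight in ten; the order of the two holds, with the 4-nitrophenyl member the lower in the gas phase as in the conductor-like model of acetonitrile.

How often such an estimate holds was counted on some computed cases of the class; for further cases it may hold less often.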